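Start with what the drawings settle. `C[Si:4](C)(C)[O:3]/[CH:2]=[CH:9]\[C:7](=[O:6])C(F)(F)F` and `CC[C:7](=[O:6])/[CH:9]=[CH:2]\[O:3][Si:4](C)(C)C` share one chain: a silyl group on O3, O3 on C2, C2 double-bonded to C9, C9 joined to C7, and C7 carrying the carbonyl oxygen O6. The step moves the silicon from one oxygen to the other. The O6-Si4 bond forms and the O3-Si4 bond breaks, C2-O3 and C7-C9 each rise to a double bond, and O6-C7 and C9-C2 each drop to a single bond. One thing differs: the group on C7, trifluoromethyl in one member and ethyl in the other. That group sits on an atom whose bond orders change, right beside O6, the oxygen that receives the silicon. What has to be known, then, is what a group in that position does to the barrier.

The forecaster pictured silicon held between the two oxygens on a chain that looked like a delocalized enolate. It reasoned that the barrier would depend on how well that chain tolerates negative charge. It expected the trifluoromethyl group to pull electron density out of the chain and to stabilize that charge. The forecaster thought that the product side would be lowered as well and that this would pull the transition state down. The oxygen O6 of the trifluoromethyl member would be a poorer base toward silicon, but the forecaster judged that point to matter less than the charge in the framework. The forecaster concluded that the trifluoromethyl member would have the lower barrier, and it guessed a definite gap between the two.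

The level is ωB97M-V/def2-TZVP//B3LYP-D3(BJ)/def2-SVP in the gas phase and the energies are given in electronic energy, unless something else is named; a barrier is counted from the minimum at the reactant end of the path. On the order of the two members, the blind forecast that the trifluoromethyl member would have the lower barrier does not hold: the barrier in electronic energy above the minimum at the reactant end of the path at ωB97M-V/def2-TZVP//B3LYP-D3(BJ)/def2-SVP in the gas phase for the ethyl member, 10.2 kcal/mol, is lower than that for the trifluoromethyl member, 12.7 kcal/mol. The blind forecast of 3.0 kcal/mol for the gap by which the trifluoromethyl member would lie below the other, both barriers taken in electronic energy above the minimum at the reactant end of the path at ωB97M-V/def2-TZVP//B3LYP-D3(BJ)/def2-SVP in the gas phase, came out 5.5 kcal/mol too large. The barrier in electronic energy above the minimum at the reactant end of the path at ωB97M-V/def2-TZVP//B3LYP-D3(BJ)/def2-SVP in the gas phase of the trifluoromethyl member lies 2.5 kcal/mol above that of the ethyl member.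

What has to be looked at next is O6, the atom beside the changed group. By bond order is meant the Wiberg bond order in the IAO basis, by charge the IAO charge, at B3LYP-D3(BJ)/def2-SVP. The charge on O6 at the transition state of the ethyl member, -0.47 e, is more negative than that at the transition state of the trifluoromethyl member, -0.44 e. What of the two bonds at silicon, O6-Si4 and O3-Si4, and the charges on O3 and Si4? The two members are about the same in the mean share of their change in bond order that the two forming and breaking bonds have made, the charge on O3, the charge on Si4 and the synchronicity, all at the transition state. Where does the saddle point stand along the path? The transition state is central in both members. And where does the step end, once the silicon sits on O6? The reaction energy in electronic energy between the minima at the two ends of the path at ωB97M-V/def2-TZVP//B3LYP-D3(BJ)/def2-SVP in the gas phase for the ethyl member, -0.2 kcal/mol, is higher than that for the trifluoromethyl member, -1.3 kcal/mol.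

One more question: what do the two barriers come to with the energies taken from the geometry calculation? The ethyl member has a 10.2 kcal/mol barrier in electronic energy above the minimum at the reactant end of the path at B3LYP-D3(BJ)/def2-SVP in the gas phase for the ethyl member. The trifluoromethyl member has a 12.8 kcal/mol barrier in electronic energy above the minimum at the reactant end of the path at B3LYP-D3(BJ)/def2-SVP in the gas phase for the trifluoromethyl member.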